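`CS(=O)(=O)[C:7]([CH:8]=[CH2:4])=[CH2:5].[CH2:3]=[CH2:1]`

Student: How high is the barrier of this cycloaddition, and how does the number depend on the level at which it is evaluated?

Tutor: Start with the ring of atoms in which the bonds change. At the saddle point the reacting atoms C4, C8, C7, C5, C1 and C3 form a ring of six. Four of them come from the diene `[CH2:4]=[CH:8][C:7](=[CH2:5])S(C)(=O)=O`, which carries a methylsulfonyl group on C7, and two from ethene, `C=C`. With labels the whole step is `CS(=O)(=O)[C:7]([CH:8]=[CH2:4])=[CH2:5].[CH2:3]=[CH2:1]>>CS(=O)(=O)[C:7]1=[CH:8][CH2:4][CH2:3][CH2:1][CH2:5]1`.

Read the changes off the drawn structures. Two bonds form: C4-C3 is a new bond at one end of the diene, and C5-C1 is a new bond at the other end. C4-C8 drops to a single bond, C7-C5 drops to a single bond, and C3-C1 drops to a single bond. C8-C7 rises to a double bond. The product `CS(=O)(=O)C1=CCCCC1` is a cyclohexene whose double bond still bears the sulfonyl group.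

Before any energy is named we need a convention: the level is B3LYP-D3(BJ)/def2-SVP in the gas phase and the energies are given in electronic energy, unless something else is named; a barrier is counted from the separated molecules. The saddle point and the minima on both sides were optimised there, and every other level is a single point on those structures.

Two questions are open. What is the height of the barrier at each of the three levels? And what does the reaction energy come to at each of them?

For the barriers, keeping the structures of the saddle point and of the minima on both sides as B3LYP-D3(BJ)/def2-SVP gave them, the barrier in electronic energy above the separated molecules in the gas phase is 11.1 kcal/mol at B3LYP-D3(BJ)/def2-SVP, 14.0 kcal/mol at B3LYP-D3(BJ)/def2-TZVP and 16.7 kcal/mol at ωB97X-D/6-311+G(d,p).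

Now the reaction energies, taken in the same order of levels. The geometry's own level yields a -52.3 kcal/mol reaction energy in electronic energy between the separate, relaxed molecules of the two sides at B3LYP-D3(BJ)/def2-SVP in the gas phase. With the same functional and the triple-zeta basis set the result is a -45.5 kcal/mol reaction energy in electronic energy between the separate, relaxed molecules of the two sides at B3LYP-D3(BJ)/def2-TZVP//B3LYP-D3(BJ)/def2-SVP in the gas phase. The third level returns a -54.6 kcal/mol reaction energy in electronic energy between the separate, relaxed molecules of the two sides at ωB97X-D/6-311+G(d,p)//B3LYP-D3(BJ)/def2-SVP in the gas phase.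

What remains is the shift of the barrier against the geometry's own level. For the one, going from B3LYP-D3(BJ)/def2-SVP to B3LYP-D3(BJ)/def2-TZVP//B3LYP-D3(BJ)/def2-SVP, in electronic energy in the gas phase, raises the barrier, counted from the separated molecules, by 2.9 kcal/mol. For the other, going from B3LYP-D3(BJ)/def2-SVP to ωB97X-D/6-311+G(d,p)//B3LYP-D3(BJ)/def2-SVP, in electronic energy in the gas phase, raises the barrier, counted from the separated molecules, by 5.6 kcal/mol.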